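`[N:4]1([C:1]([C@H:2]2c3c(cccc3)N(S(c3ccc(c4ccccc34)OC)(=O)=O)C2)=[O:3])[CH2:6]C([CH2:5]1)N`

Rings first, in answer to your question of how this amide turns. A naphthalene carries a methoxy group on one of its rings and, opposite it on that same ring, a sulfonyl group. The sulfur of that group is bonded to the nitrogen of an indoline, whose benzene ring is fused to a saturated ring. On the saturated ring, C2 carries the carbonyl carbon C1, and C1 is bonded to O3 and to N4, the nitrogen of an azetidine. That azetidine has an amino group on its far carbon.

`[N:4]1([C:1]([C@H:2]2c3c(cccc3)N(S(c3ccc(c4ccccc34)OC)(=O)=O)C2)=[O:3])[CH2:6]C([CH2:5]1)N`

The source of both geometries and energies is a neural network potential named OrbMol v2.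

Now read the part that moves. N4 holds C5 and C6, the methylene carbons of the azetidine, and both lead to the carbon with the amino group. On the other side of C1 stands C2, which bears a hydrogen, a methylene of the indoline ring and a carbon of the benzene ring.

The step is a rotation about the bond from carbon to nitrogen in a tertiary amide.

Start and end are drawn alike, and the drawing leaves several things open. Which methylene faces O3 at each end? Where do C5 and C6 go on the way up? Does N4 fold? What happens to the bonds around C1? Does anything else move with the azetidine? And what does the turn cost?

Take the ends first: in the starting form C6 stands on the side of O3, and in the final form C5 does. The torsion angle O3-C1-N4-C6 goes from about -15° through 52° at the top of the barrier to about 150°, and the dihedral angle O3-C1-N4-C5 passes from about -150° in the starting form to -50° at the top of the barrier and to about 15° in the final form. At the top of the barrier both groups on N4 lean toward O3, one on each face of the carbonyl plane.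

Just one of the two paths over the top was followed.

Now look at the nitrogen. The angle sum at N4 moves from 351° through about 320° at the top of the barrier to 350°. In the starting form C1-N4 is 1.35 Å, at the top of the barrier 1.43 Å, in the final form 1.36 Å. Around the carbonyl carbon, C1-O3 comes to 1.20 Å at the top of the barrier, against 1.22 Å in the starting form and 1.21 Å in the final form, and at the top of the barrier C1-C2 stands at 1.52 Å; it is 1.53 Å in the starting form and 1.53 Å in the final form. C2-C1 turns as well on the way.

Last come the energies.

Barriers start from the starting form, as gas-phase electronic energy.

The amide makes a climb of 17.4 kcal/mol to the saddle point.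

One initial conformer stands behind the barrier.

The end lies 3.7 kcal/mol above the start, and the molecule then faces a barrier of 13.7 kcal/mol for the way back.

OrbMol v2 stands in for ωB97M-V/def2-TZVPD.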